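Start with what the drawing shows. The reactant is `Fc1cc(F)cc([C:6]([O:3][CH2:8][CH:1]=[CH2:2])=[CH2:9])c1`. O3 links two pieces: on one side the methylene carbon C8, which continues through C1 to the terminal methylene C2; on the other side C6, which is doubly bonded to the terminal methylene C9. C6 also carries the difluorophenyl ring, with the two fluorine atoms placed away from the point of attachment. C1, C2, C8 and C9 bear only hydrogen.

Which bonds must change? The whole event is `Fc1cc(F)cc([C:6]([O:3][CH2:8][CH:1]=[CH2:2])=[CH2:9])c1>>Fc1cc(F)cc([C:6](=[O:3])[CH2:9][CH2:2][CH:1]=[CH2:8])c1`. C9-C2 forms and O3-C8 breaks. In the drawn product, `Fc1cc(F)cc([C:6](=[O:3])[CH2:9][CH2:2][CH:1]=[CH2:8])c1`, C6-O3 rises to a double bond and C8-C1 rises to a double bond. C9-C6 drops to a single bond, and C1-C2 drops to a single bond. The reacting atoms form a ring of six atoms at the transition state.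

Where is the fork? Both paths change the same bonds and end at the same ketone. They go by the names of the shape of that ring of six atoms: boat and chair.

What would one say from the structures alone? The forecaster reasoned that the boat would set the two carbon fragments eclipsed over one another. It reasoned that this would push C1 and C6 into close contact, and that the chair would stagger the fragments and avoid the repulsion. The aryl group on C6 was expected to conjugate with the developing carbonyl group freely in the chair, whereas in the boat the allyl end would lean toward the same region. The forecaster thought that the fluorine atoms would act on both paths about equally. It reasoned that the bare termini would leave nothing to tip the balance toward the boat. The forecaster expected that the chair path would have the lower barrier, and that the gap would be of the size usual for simple ethers of this kind.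

For the energies a convention is needed: the level is ωB97M-V/def2-TZVP//B3LYP-D3(BJ)/def2-SVP in the gas phase and the energies are given in electronic energy, unless something else is named; a barrier is counted from the reactant at its lowest located minimum. On the question of which fold: the blind forecast that the chair path would have the lower barrier holds: the barrier in electronic energy above the reactant at its lowest located minimum at ωB97M-V/def2-TZVP//B3LYP-D3(BJ)/def2-SVP in the gas phase on the chair path, 29.0 kcal/mol, is lower than that on the boat path, 33.6 kcal/mol.

How wide is the separation between the two? The blind forecast of 6.0 kcal/mol for the gap by which the chair path would lie below the other, both barriers taken in electronic energy above the reactant at its lowest located minimum at ωB97M-V/def2-TZVP//B3LYP-D3(BJ)/def2-SVP in the gas phase, came out 1.4 kcal/mol too large, which counts as a hit.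

The comparison from the common zero is this: the barrier in electronic energy above the reactant at its lowest located minimum at ωB97M-V/def2-TZVP//B3LYP-D3(BJ)/def2-SVP in the gas phase of the boat path lies 4.6 kcal/mol above that of the chair path. As the verdict of the calculation, the chair path is favoured over the boat path, of the paths computed.

Does the end point distinguish the paths? The product is one and the same molecule, and the reaction energy in electronic energy between the separate, relaxed molecules of the two sides at ωB97M-V/def2-TZVP//B3LYP-D3(BJ)/def2-SVP in the gas phase on the chair path, -20.4 kcal/mol, and that on the boat path, -20.4 kcal/mol, are about the same.

What sets the two saddle points apart? A word on the measures comes in here: the bond orders are of Wiberg's kind, in the IAO basis and the charges are IAO charges, at B3LYP-D3(BJ)/def2-SVP. As to where they lie along the way, the transition state is central in both paths. Many features are shared: the two paths are about the same in the share of its change in bond order that C9-C2 has made, the charge on C9, the charge on O3, the charge on C8 and the charge on C2, all at the transition state.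

The difference lies in the bond to oxygen. For O3-C8, the share of its change in bond order that O3-C8 has made at the boat transition state, 55%, is larger than that at the chair transition state, 48%. Within the boat itself, at the boat transition state, C9-C2 is less advanced than O3-C8.

How does the separation look at the level of the geometries? There, the barrier in electronic energy above the reactant at its lowest located minimum at B3LYP-D3(BJ)/def2-SVP in the gas phase on the chair path, 23.9 kcal/mol, is lower than that on the boat path, 27.7 kcal/mol.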